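`C/[N:6]=[CH:3]/[C:2](Cl)=[CH:7]\[O:5][SiH:8](C)C>>C[N:6](/[CH:3]=[C:2](/Cl)[CH:7]=[O:5])[SiH:8](C)C`

`C/[N:6]=[CH:3]/[C:2](C)=[CH:7]\[O:5][SiH:8](C)C>>C[N:6](/[CH:3]=[C:2](/C)[CH:7]=[O:5])[SiH:8](C)C`

Read from left to right, both reactions drawn here are of one class: each is a 1,5-shift of a silyl group from oxygen to nitrogen.

The two structures differ in a single group: C2 bears a chlorine atom in the chloro member and a methyl group in the methyl member. Each reactant is an open chain with a silyl enol ether at one end and an imine at the other. O5 is bonded to C7 and to Si8, a silicon atom carrying two methyl groups and one hydrogen. C7 is double-bonded to C2, C2 is singly bonded to C3, and C3 is double-bonded to N6, which carries a methyl group. In both members the N6-Si8 bond forms and the O5-Si8 bond breaks. Along the chain, N6-C3 drops to a single bond, C3-C2 rises to a double bond, C2-C7 drops to a single bond and C7-O5 rises to a double bond. The varied group stands on C2, in the middle of the chain. C2 is an atom at which no bond forms or breaks, and its neighbours C3 and C7 carry N6 and O5, the two atoms that exchange the silicon. Each product is an aldehyde at C7 whose C3 carries a tertiary nitrogen, N6, bearing the methyl group and the dimethylsilyl group.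

The energies in both media rest on the geometries optimised in the gas phase; the kind of energy and the level stay the same throughout: electronic energy, at B3LYP-D3(BJ)/def2-SVP; either member's barrier starts from the reactant at its lowest located minimum; which barrier is the lower is said only for gaps over 1.0 kcal/mol.

The chloro member's barrier stands at 4.7 kcal/mol and the methyl member's at 4.8 kcal/mol in the gas phase; at 0.1 kcal/mol apart the two are too close to call.

In a conductor-like polarizable continuum model of acetonitrile, the chloro member has a barrier of 3.3 kcal/mol and the methyl member one of 5.4 kcal/mol: the chloro member has the lower barrier, by 2.1 kcal/mol.

With the change of medium the chloro member's barrier moves by -1.4 kcal/mol and the methyl member's by +0.6 kcal/mol; the methyl member's barrier less the chloro member's makes a gap of +0.1 kcal/mol before the change and of +2.1 kcal/mol after, a move of 2.0 kcal/mol.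

With 64 pairs of 57 reactions of this class counted, 1.1 kcal/mol is the median size of a barrier's move and 1.6 kcal/mol that of a gap's; eight of ten gaps move by 2.4 kcal/mol or less; 38 of the pairs have a gap that is called in the gas phase: in the conductor-like model of acetonitrile the order is kept in 30 of these, turned round in none and too close to call in 8; the class's count takes in this pair too.

If a further pair of this class is in question, the estimate of the gap in the conductor-like model of acetonitrile is the gap in the gas phase, to within 2.4 kcal/mol in eight cases of ten; a barrier by itself moves by 1.1 kcal/mol in the median, no further than a gap (1.6 kcal/mol); none of these numbers says how accurate the continuum model is.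

With 2.0 kcal/mol, the move of this pair's gap lies within the allowance of 2.4 kcal/mol; the order of the two is too close to call in the gas phase and called in the conductor-like model of acetonitrile, with the chloro member the lower.

How often such an estimate holds was counted on some computed cases of the class; for further cases it may hold less often.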